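`COC(=O)[C:4]1=[CH:2][C@@H:9]2[C@H](C(F)(F)F)[C@H](C)[C@H:7]1[O:5][C:8]2=O`

Which bonds have to be made and broken at C9-C8, C7-O5 and their neighbours in `COC(=O)[C:4]1=[CH:2][C@@H:9]2[C@H](C(F)(F)F)[C@H](C)[C@H:7]1[O:5][C:8]2=O>>COC(=O)[C:4]1=[CH:7][C@@H](C)[C@@H](C(F)(F)F)[CH:9]=[CH:2]1.O=[C:8]=[O:5]`?

As drawn, from left to right, this step is a retro-Diels-Alder loss of carbon dioxide from the bicyclic adduct of a 2-pyrone and an alkene.

What is the molecule on the left? It is a bicyclic lactone. Its carbon ring runs from C4 over C2 to C9, on through the carbon with the trifluoromethyl group and the carbon with the methyl group to C7, and back to C4. C4 and C2 share the one carbon-carbon double bond of this ring. A bridge of O5 and C8 spans C7 and C9, and C8 also carries a carbonyl oxygen.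

What stands on the right? There are two molecules, the cyclohexadiene `COC(=O)C1=C[C@@H](C)[C@@H](C(F)(F)F)C=C1` and carbon dioxide `O=[C:8]=[O:5]`. The diene keeps all six carbons of the ring. Carbon dioxide consists of C8, O5 and the carbonyl oxygen.

Which bonds are gone? C9-C8 breaks, and C7-O5 breaks. These two single bonds are what tied the bridge to the ring.

Which bonds are new? No pair of atoms bonded on the right is apart on the left. The change lies in the bond orders as drawn: O5-C8 rises to a double bond, C9-C2 and C4-C7 each rise to a double bond, and C2-C4 drops to a single bond.

What sits at the reacting atoms? C4 bears the methyl ester group. C2, C7 and C9 each carry one hydrogen. On the left C7 and C9 each have four different neighbours, and on the right each has three.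

All energies are electronic energies in the gas phase; one set of geometries, optimised at B3LYP-D3(BJ)/def2-SVP, serves both levels; each reaction energy is taken between the separate, relaxed molecules of the two sides. From M06-2X/def2-TZVP to ωB97M-V/def2-TZVP this step's reaction energy goes from -4.9 kcal/mol to -3.0 kcal/mol; the shift is +1.9 kcal/mol. Among the 384 steps counted for this class, the shift has its median at +1.8 kcal/mol; +1.4 kcal/mol to +2.4 kcal/mol holds eight of ten; this step, one of those counted, lies inside that span. Given a further step of the class, the estimate of the reaction energy at ωB97M-V/def2-TZVP is the value at M06-2X/def2-TZVP plus 1.8 kcal/mol; the margin is 0.6 kcal/mol (how far the span above reaches from its median); it is the shift's spread that the margin measures: how near either level comes to the true value is another matter. This step by the rule: -4.9 kcal/mol plus 1.8 kcal/mol comes to -3.1 kcal/mol; the value computed at ωB97M-V/def2-TZVP is -3.0 kcal/mol, a gap of 0.1 kcal/mol, inside the margin.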